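At the reactant end of the path, before any bond has started to change, two molecules stand apart, and the step as a whole is drawn as `C=CC[N+:3](=[CH2:5])[O-:9].C/[CH:4]=[CH:7]/C(F)(F)F>>C=CC[N:3]1[CH2:5][C@H:7](C(F)(F)F)[C@@H:4](C)[O:9]1`. The step drawn here, read from left to right, is a 1,3-dipolar cycloaddition of a nitrone to an alkene.

The nitrone is `C=CC[N+:3](=[CH2:5])[O-:9]`. Its reacting unit is a chain of three atoms: the methylene carbon C5, the nitrogen N3 and the oxygen O9. C5 is doubly bonded to N3 and carries two hydrogens and no other substituent. N3 bears the formal positive charge, and O9, singly bonded to N3, bears the formal negative charge. The third substituent on N3 is an allyl group, attached through its methylene carbon. The carbon-carbon double bond of that group takes part in none of the changes drawn, and it stands unchanged in the product.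

The alkene is `C/[CH:4]=[CH:7]/C(F)(F)F`, with C4 and C7 as its double-bonded carbons. Each of them carries one hydrogen and one substituent: a methyl group on C4 and a trifluoromethyl group on C7, drawn trans across the double bond. The two ends of this alkene differ, so the three-atom unit of the nitrone can be joined to them in two ways, and the step as drawn takes one of these.

Two bonds form. C5-C7 joins the methylene carbon of the nitrone to the carbon bearing the trifluoromethyl group, and O9-C4 joins the oxygen to the carbon bearing the methyl group. C5-N3 drops to a single bond, and C7-C4 drops to a single bond. No bond is drawn as breaking. Three of the reacting atoms come from the nitrone and two from the alkene. The product is `C=CC[N:3]1[CH2:5][C@H:7](C(F)(F)F)[C@@H:4](C)[O:9]1`, a ring of five atoms running N3, C5, C7, C4, O9 and back to N3, and it carries no formal charge. The allyl group stays on N3, C5 keeps its two hydrogens, and C4 and C7 keep one hydrogen each. C7 and C4 are stereocentres, each with its configuration given in the drawing. At the saddle point the reacting atoms N3, C5, C7, C4 and O9 form a ring of five atoms, and the shape is exo. Endo and exo go by the alkene's methyl group here, and not by its trifluoromethyl group.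

A bond's progress is the share made of its change in Wiberg bond order from end to end of the path; the energies, electronic, in the gas phase, at B3LYP-D3(BJ)/def2-SVP, count from the complex of the two partners. The barrier comes to 11.8 kcal/mol, the reaction energy to -24.8 kcal/mol. At the saddle point C5-C7 measures 2.19 Å (bond order 0.37) and O9-C4 measures 2.07 Å (bond order 0.37). At the saddle point the two forming bonds have come 38% of their way on the mean; its class, 415 steps computed alike, has a median of 39%, with eight of ten from 30% to 42%: this step lies inside that span. Of these steps the half with a reaction energy of -20.9 kcal/mol or under has its saddle points at a median of 37%, the other half at 41%: in this class the bonds have come less far at the saddle points of the more downhill steps; this step is of the more downhill half. Three classes computed alike, in the order of their median reaction energies, each with that median and with the median of how far the bonds have come at its saddle points: a Diels-Alder reaction, 3,848 steps: -34.9 kcal/mol, 35%; this step's class, 415 steps: -20.9 kcal/mol, 39%; a Diels-Alder reaction of an azine with an alkene, 210 steps: -7.0 kcal/mol, 42%. Eight of ten or more of the steps of this step's class keep within 9 points of its median; allow for as much on a next step of the class; less far the more downhill that next step is. At the more reliable ωB97M-V/def2-TZVP the median reaction energy for the Diels-Alder reaction of an azine with an alkene would be about -13 kcal/mol in place of -7.0 kcal/mol.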